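`C/[CH:1]=[CH:7]/[CH:9]=[CH2:2].O=C/[CH:3]=[CH:5]/Cl>>C[C@H:1]1[CH:7]=[CH:9][CH2:2][C@H:3](C=O)[C@H:5]1Cl`

`COC/[CH:1]=[CH:7]/[CH:9]=[CH2:2].O=C/[CH:3]=[CH:5]/Cl>>COC[C@@H:1]1[CH:7]=[CH:9][CH2:2][C@@H:3](C=O)[C@@H:5]1Cl`

As drawn, from left to right, either reaction is a Diels-Alder reaction.

One change between the two: the group on C1 of the diene is methyl in the methyl member and methoxymethyl in the methoxymethyl member. Everything else in the drawings is shared. Diene atoms in chain order: C1, C7, C9, C2, with double bonds C1-C7 and C9-C2, and C2 a bare methylene end. The dienophile is the same molecule in both reactions: a small unsaturated aldehyde with the formyl group on C3, a chlorine on C5, and a double bond C3-C5. Two bonds form, C2-C3 and C1-C5, and no bond breaks outright. C7-C1, C2-C9 and C3-C5 each drop to a single bond, and C9-C7 rises to a double bond. Worth noting for later: the varied group sits directly on C1, one of the reacting atoms and one end of the new bond C1-C5. In the methoxymethyl member the ether oxygen stands two bonds from C1, with a methylene in between. Each product is a cyclohexene, its six-membered ring running C1, C7, C9, C2, C3, C5, with the ring double bond at C9-C7. The varied group stays on C1, chlorine on C5, formyl on C3, so C5 lies between the two other substituted ring carbons. Stereocentres are drawn at C1, C3 and C5.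

The geometries come from the gas phase for both media; a gap is called only where it is larger than 1.0 kcal/mol; all barriers here are electronic energies from one level, B3LYP-D3(BJ)/def2-SVP; for either member a barrier is the height above the separated molecules.

In the gas phase the calculation gives 11.2 kcal/mol for the methyl member and 8.9 kcal/mol for the methoxymethyl member: the methoxymethyl member has the lower barrier, by 2.3 kcal/mol.

The barriers in a conductor-like polarizable continuum model of toluene are 11.9 kcal/mol for the methyl member and 10.0 kcal/mol for the methoxymethyl member; the methoxymethyl member's is the lower by 1.9 kcal/mol.

Going from the gas phase to the conductor-like model of toluene, the barrier of the methyl member moves by +0.7 kcal/mol, that of the methoxymethyl member by +1.1 kcal/mol; taken as the methoxymethyl member's barrier less the methyl member's, the gap is -2.3 kcal/mol in the gas phase and -1.9 kcal/mol in the conductor-like model of toluene, a move of 0.4 kcal/mol.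

Over 3,493 counted pairs, made of 3,736 reactions of this class, a gap moves by 0.2 kcal/mol in the median where a barrier moves by 0.4 kcal/mol (sizes alone), and by 0.5 kcal/mol or less in eight pairs of ten; where the gap is called in the gas phase, in 2,041 pairs, the order holds in the conductor-like model of toluene in 1,891, turns in none and is too close to call in 150; the count takes in this pair too.

When a further pair of the class is taken up, the gap in the gas phase carries over to the conductor-like model of toluene as it is, within 0.5 kcal/mol in eight cases of ten; a barrier by itself moves by 0.4 kcal/mol in the median, at least twice as far as a gap (0.2 kcal/mol); these numbers are on the change of medium alone, not on how true the continuum model is.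

For this pair the gap's move is 0.4 kcal/mol: within the 0.5 kcal/mol that covers eight cases of ten; the pair's order holds: the methoxymethyl member has the lower barrier in the gas phase and in the conductor-like model of toluene.

How often such an estimate holds was counted on some computed cases of the class; for further cases it may hold less often.

B3LYP-D3(BJ)/def2-SVP puts the gas-phase barriers too low: on the same geometries ωB97M-V/def2-TZVP gives 18.0 kcal/mol for the methyl member and 16.9 kcal/mol for the methoxymethyl member. In toluene, by the same solvent shifts as above, they become 18.7 kcal/mol for the methyl member and 18.0 kcal/mol for the methoxymethyl member, so there the two barriers are too close to rank.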